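Bonds to track in `C[C:1]1=[C:8](C(F)(F)F)[CH2:7][C:4](=[O:2])[CH2:9]1>>C[C:1]([C:8](C(F)(F)F)=[CH2:7])=[CH2:9].[C-:4]#[O+:2]`: C7-C4 and C9-C4 break, and nothing on the list forms between atoms that start apart. The step drawn here, read from left to right, is a cheletropic loss of carbon monoxide from a cyclic ketone to a diene.

Left side first, for my own bookkeeping: `C[C:1]1=[C:8](C(F)(F)F)[CH2:7][C:4](=[O:2])[CH2:9]1` is one molecule, a ring of five carbons that runs C1, C8, C7, C4, C9 and back to C1. The ring holds one carbon-carbon double bond, between C1 and C8. C1 carries a methyl group and C8 carries the trifluoromethyl group, so the two alkene carbons bear different substituents. C7 and C9 are methylene carbons, two hydrogens each, and they keep those hydrogens. C7 is bonded to C8, C9 is bonded to C1, and both are bonded to C4. C4 is the carbonyl carbon, with a double bond to O2 and no hydrogen. Both breaking bonds therefore start at the same atom, C4, and each runs to a methylene carbon.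

Right side: one molecule in, two out, with every atom of the ketone accounted for and no ring left in either product. With C7-C4 and C9-C4 broken, C4 keeps O2 alone and leaves as `[C-:4]#[O+:2]`, drawn with a triple bond between C4 and O2, a formal minus on C4 and a formal plus on O2. In the open-chain diene `[CH2:9]=[C:1](C)[C:8](=[CH2:7])C(F)(F)F`, C7-C8 rises to a double bond, C1-C9 rises to a double bond, and C8-C1 drops to a single bond. C7 and C9 are now methylene ends of the chain, C8 bears the trifluoromethyl group and C1 the methyl group.

Barriers from the reactant at its lowest located minimum, in electronic energy, in the gas phase, on geometries optimised at B3LYP-D3(BJ)/def2-SVP. Between B3LYP-D3(BJ)/def2-SVP and ωB97M-V/def2-TZVP this step's barrier moves by +1.8 kcal/mol: from 55.1 kcal/mol to 56.9 kcal/mol. Its class, 378 steps computed alike, has a median of +2.5 kcal/mol for that change, with eight of ten from +1.2 kcal/mol to +3.4 kcal/mol: this step lies inside that span. What to allow for on a next step of this class computed alike: 1.3 kcal/mol around the barrier at B3LYP-D3(BJ)/def2-SVP with the class's median added, as in eight of ten or more of these steps. For this step too the sum came within the allowance: 57.6 kcal/mol, 0.7 kcal/mol from its barrier at ωB97M-V/def2-TZVP.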